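Four bonds are at stake in `C[NH+:4](C)[CH2-:5].C[CH3:3]>>C[NH:4]C.C[CH2:3][CH3:5]`: C3-C5 and C5-H3 form, C5-N4 and C3-H3 break. Let us read the left side first. The methylene carbon C5 carries the formal negative charge and is bound to N4, which carries the formal positive charge and two methyl groups. Beside it we draw ethane, with H3 on C3. On the right, N4 has lost C5 and stands in dimethylamine, and C5 is now bonded to both C3 and the former H3 in propane. So the methylene carbon goes from nitrogen into the C3-H3 bond.

How high is the saddle point of this step, and by how much does that number differ from one level to the next? And what does the reaction energy come to at each level?

The saddle point and the minima on both sides stand as optimised at B3LYP-D3(BJ)/def2-SVP, and each other level we take up is a single point on those geometries. As a convention on the board, the level is B3LYP-D3(BJ)/def2-SVP in the gas phase and the energies are given in electronic energy, unless something else is named; a barrier is counted from the separated molecules. The calculation finds a barrier in electronic energy above the separated molecules at B3LYP-D3(BJ)/def2-SVP in the gas phase that comes to 27.9 kcal/mol. Start to finish, we write down a -66.2 kcal/mol reaction energy in electronic energy between the separate, relaxed molecules of the two sides at B3LYP-D3(BJ)/def2-SVP in the gas phase.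

Let us take the dispersion term next. At B3LYP-D3(BJ)/def2-SVP, in electronic energy, the D3(BJ) dispersion term lowers the barrier, counted from the separated molecules, by 1.9 kcal/mol. The level that leaves that term out, keeping the basis set, comes out with a barrier in electronic energy above the separated molecules at B3LYP/def2-SVP//B3LYP-D3(BJ)/def2-SVP in the gas phase that comes to 29.8 kcal/mol. From one side of the step to the other, we note a -67.4 kcal/mol reaction energy in electronic energy between the separate, relaxed molecules of the two sides at B3LYP/def2-SVP//B3LYP-D3(BJ)/def2-SVP in the gas phase.

Now we change functional and basis set at once, and the saddle point carries a barrier in electronic energy above the separated molecules at M06-2X/def2-TZVP//B3LYP-D3(BJ)/def2-SVP in the gas phase that comes to 36.8 kcal/mol. Going from B3LYP-D3(BJ)/def2-SVP to M06-2X/def2-TZVP//B3LYP-D3(BJ)/def2-SVP, in electronic energy in the gas phase, raises the barrier, counted from the separated molecules, by 9.0 kcal/mol. Across the step, the same single point yields a -61.9 kcal/mol reaction energy in electronic energy between the separate, relaxed molecules of the two sides at M06-2X/def2-TZVP//B3LYP-D3(BJ)/def2-SVP in the gas phase.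

Another functional on the same basis set remains. What does it give for the saddle point? We read a barrier in electronic energy above the separated molecules at ωB97M-V/def2-TZVP//B3LYP-D3(BJ)/def2-SVP in the gas phase that comes to 35.3 kcal/mol. Going from B3LYP-D3(BJ)/def2-SVP to ωB97M-V/def2-TZVP//B3LYP-D3(BJ)/def2-SVP, in electronic energy in the gas phase, raises the barrier, counted from the separated molecules, by 7.4 kcal/mol. From reactants to products, our last entry is a -62.4 kcal/mol reaction energy in electronic energy between the separate, relaxed molecules of the two sides at ωB97M-V/def2-TZVP//B3LYP-D3(BJ)/def2-SVP in the gas phase.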